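Which bonds between the labelled atoms have to be made, which lose bond order, and what stands at each reacting atom in `CC=[C:9]=[O:1].CC(C)[C:4](C)=[C:2]=O>>C/C=[C:9]1\[O:1][C:2](=O)[C@@:4]1(C)C(C)C`?

The step drawn here, read from left to right, is a [2+2] cycloaddition of two ketenes to a 4-alkylidene beta-lactone (the diketene type).

Two bonds have to be made: C4-C9 and C2-O1. No bond breaks as drawn. C4-C2 drops to a single bond, and C9-O1 drops to a single bond.

The reactant `CC=[C:9]=[O:1]` is a ketene. Its C9 is doubly bonded to O1 on one side and, on the other, to a carbon that bears one methyl group and one hydrogen. The reactant `CC(C)[C:4](C)=[C:2]=O` is also a ketene. Its C2 is doubly bonded to an unlabelled oxygen and to C4, and C4 bears a methyl group and an isopropyl group, so C4 carries no hydrogen.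

Each ketene takes part through a different pair of atoms. The methyl ketene uses C9 and O1, the two ends of its carbon-oxygen double bond. The ketene with the isopropyl group uses C4 and C2, the two ends of its carbon-carbon double bond. The oxygen on C2 gains no new bond, and the carbon on the far side of C9 gains none either.

The product, `C/C=[C:9]1\[O:1][C:2](=O)[C@@:4]1(C)C(C)C`, has one new four-membered ring, which runs through C9, O1, C2 and C4. O1 is now a ring oxygen between C9 and C2. C2 is the lactone carbonyl carbon, still doubly bonded to its oxygen. C4 now has four carbon neighbours: C2, C9, the methyl group and the isopropyl group, and it is drawn with a defined configuration. C9 bears O1, C4 and a double bond to a ring-external carbon with its methyl group and hydrogen, and that double bond is also drawn with a defined geometry.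

In this class two molecules meet at the saddle point; level, geometries and harmonic frequencies: B3LYP-D3(BJ)/def2-SVP; ideal gases, 298.15 K, 1 atm each; barriers count from the separated molecules.

A Gibbs free energy of activation adds to the electronic barrier the changes in zero-point energy, thermal enthalpy and, times minus the temperature, entropy.

A correction of +15.2 kcal/mol leads from 16.1 kcal/mol in electronic energy to 31.3 kcal/mol in free energy.

Two molecules become one unit at the saddle point, so free motion turns into vibration: the entropy term alone comes to +14.6 kcal/mol.

272 reactions of the class are counted: their median correction is +14.0 kcal/mol, and four of five run from +13.1 kcal/mol to +14.9 kcal/mol; here it lies over that range.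

A margin of 0.9 kcal/mol around the electronic barrier plus 14.0 kcal/mol took in at least four in five of these reactions: keep it for a further reaction.

Here: 30.1 kcal/mol by the sum, 31.3 kcal/mol by the calculation: 1.2 kcal/mol apart, outside the margin.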